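As drawn in `c1ccc([C:4]#[N+:2][CH2-:8])cc1.O=C1OC[CH:1]=[CH:6]1>>O=C1OC[C@@H:1]2[C:4](c3ccccc3)=[N:2][CH2:8][C@H:6]12`, C4 carries a phenyl group and is bonded to N2, and N2 is bonded to the methylene carbon C8. Partner A is `[CH2-:8][N+:2]#[C:4]c1ccccc1`, which bears N2, C4 and C8, and partner B is `O=C1[CH:6]=[CH:1]CO1`, which bears C1 and C6. In partner B, C6 stands next to the lactone carbonyl carbon, while C1 stands next to the ring methylene group, which is attached to the ring oxygen. Each of C1 and C6 carries one hydrogen, and C8 carries two. The step drawn here, read from left to right, is a 1,3-dipolar cycloaddition of a nitrile ylide to an alkene. Two bonds form, C4-C1 and C8-C6, and C1-C6 drops to a single bond while C4-N2 drops from a triple to a double bond. The new bonds close a new ring that contains N2 and shares C1 and C6 with the lactone ring.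

The forecaster pictured C8 as a carbanion-like terminus and C4 as a carbene-like terminus. The forecaster thought the alkene polarised by the lactone carbonyl, with C1 as its electrophilic carbon. The forecaster judged the pairing of C8 with C6 and of C4 with C1 to be electronically mismatched, which is probably mistaken, since the nucleophilic end of such a nitrile ylide is usually the nitrile carbon, here C4. The forecaster reasoned that a very reactive dipole and a good alkene partner should offset this supposed mismatch in the barrier above the complex. The forecaster argued that the carbene character of C4 and the electrophilic C1 should bring C4-C1 ahead of C8-C6 at the transition state. One would then expect C4-C1 to be clearly shorter at that point, and C8-C6 should trail it.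

How far apart do the reacting carbons stand at the saddle point? The path runs in one stage. The optimised structure has a single imaginary frequency of 253i cm-1, with C4-C1 at 2.33 Å and C8-C6 at 2.61 Å at the transition state. For reference, the path closes with C4-C1 measuring 1.53 Å at the product end of the path and C8-C6 measuring 1.55 Å. The blind forecast of 2.15 Å for C4-C1 at the transition state turned out 0.18 Å too short. On the methylene side, the forecast of 2.55 Å for C8-C6 turned out 0.06 Å too short, which counts as a hit.

By bond order is meant the Wiberg bond order in the IAO basis, by charge the IAO charge, at B3LYP-D3(BJ)/def2-SVP. C4-C1 stands at 27% of its change in bond order at the transition state, and C8-C6 stands at 18% of its change in bond order. The same structure has C1-C6 with a bond order of 1.59 and C8-N2 with a bond order of 1.51. As to the relative progress of the two forming bonds, the blind forecast that C4-C1 would be further along than C8-C6 at the transition state has the numbers leaning in its favour: they put C4-C1 ahead, though not by enough on every measure for a firm call. The transition state is early.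

Which partner gives up electrons on the way to the saddle point? Partner A has given up 0.20 e of charge at the transition state, and partner B has taken up 0.20 e of charge at the transition state.

How high is the climb? Unless something else is named, barriers are counted from the complex of the two partners and given in electronic energy, in the gas phase, at PBE0-D3(BJ)/def2-TZVP//B3LYP-D3(BJ)/def2-SVP. The calculation gives a barrier of 4.5 kcal/mol at PBE0-D3(BJ)/def2-TZVP//B3LYP-D3(BJ)/def2-SVP in the gas phase, in electronic energy, above the complex of the two partners. The blind forecast of 9.0 kcal/mol for the barrier in electronic energy above the complex of the two partners at PBE0-D3(BJ)/def2-TZVP//B3LYP-D3(BJ)/def2-SVP in the gas phase turned out 4.5 kcal/mol too high. The step ends with a reaction energy of -69.4 kcal/mol at PBE0-D3(BJ)/def2-TZVP//B3LYP-D3(BJ)/def2-SVP in the gas phase, in electronic energy, between the minima at the two ends of the path.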